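What happens to the barrier of this step when the calculation is changed, and what do I allow for on a next step of its class?

Let us start from the drawing: `CCOC(=O)c1cn[c:7]([N:4]=[N+:8]=[N-:5])[n:6]c1>>CCOC(=O)c1cn[c:7]2[n:4][n:8][n:5][n:6]2c1`.

The step drawn here, read from left to right, is an azide-tetrazole ring closure.

The reactant is a pyrimidine ring with an azide group on C7 and an ethyl ester on the ring carbon across from C7. C7 stands between two ring nitrogens, N6 and an unlabelled one. The azide chain runs from C7 through N4 and N8 to N5. N4 is joined to N8 by a double bond and N8 to N5 by another, with a formal plus charge on N8 and a formal minus charge on N5. N6 has two ring neighbours, C7 and a ring carbon that carries a hydrogen.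

The bond that must form is N6-N5, from the end of the chain to the ring nitrogen beside C7. It closes a new five-membered ring of C7, N4, N8, N5 and N6, which shares C7 and N6 with the six-membered ring. In the product N6 bears three ring bonds, N5 bears N8 and N6, and neither formal charge is drawn.

Electronic energies in the gas phase, barriers from the reactant at its lowest located minimum; both levels on geometries from B3LYP-D3(BJ)/def2-SVP.

27.7 kcal/mol at M06-2X/def2-TZVP, 24.1 kcal/mol at ωB97M-V/def2-TZVP: this step's barrier moves by -3.6 kcal/mol between the two.

Over 430 steps of the class, computed alike, that change has a median of -3.4 kcal/mol; its middle eight tenths run from -3.6 kcal/mol to -2.9 kcal/mol: this step lies at the lower edge of that span.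

The ωB97M-V/def2-TZVP barrier of a next step computed alike is estimated from its M06-2X/def2-TZVP barrier by adding the class's median, and 0.5 kcal/mol is the allowance: of the steps counted, eight of ten or more bear that out.

The bare distance between this step's two barriers is 3.6 kcal/mol; the sum with the median, 24.3 kcal/mol, is 0.2 kcal/mol off, within the allowance.

The 430 steps counted include this step.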